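The reaction as drawn is `CC[C:9]#[N+:6][CH2-:7].C/[CH:4]=[CH:3]/C(F)(F)F>>CC[C:9]1=[N:6][CH2:7][C@@H:3](C(F)(F)F)[C@@H:4]1C`. The forecaster thought, probably mistakenly, that the methylene carbon C7 would be the nucleophilic end and that C9 would be the electrophilic end; in a nitrile ylide of this kind the nucleophilic end is usually the nitrile carbon, C9. As drawn, from left to right, this step is a 1,3-dipolar cycloaddition of a nitrile ylide to an alkene. Partner A is `[CH2-:7][N+:6]#[C:9]CC`, which bears N6, C7 and C9, and partner B is `C/[CH:4]=[CH:3]/C(F)(F)F`, which bears C3 and C4. What must change? Two bonds form, C9-C4 and C7-C3. C3 carries the trifluoromethyl group, C4 the methyl group and C9 the ethyl group. The product is a five-membered ring. In it, N6 is doubly bonded to C9, and the C4-C3 double bond has become a single bond. So much can be read from the drawing, and everything beyond it has to be estimated or computed.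

How high should the barrier be? The forecaster judged partner A to be very electron-rich and partner B to be activated, and it expected a low barrier. The forecaster reasoned that tightening two partners into one ring would still add free energy over the electronic barrier. Which forming bond should be the shorter one at the transition state? The forecaster expected C7, which it took for the nucleophilic end, to reach toward C3 first. It reasoned that C7-C3 would be the shorter distance and that C9-C4 would lag behind. What should the transition state look like? The forecaster argued that a strongly exergonic step between very reactive partners should have a saddle point that resembles the reactants. It concluded that the transition state would be early.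

Each of these claims now needs its number, and each number needs its terms. Energies are given in free energy (low modes after Grimme, 1 M) at ωB97M-V/def2-TZVP//B3LYP-D3(BJ)/def2-SVP in the gas phase and a barrier is counted from the complex of the two partners, unless something else is named. How many stages does the path have? The path runs in one stage, and the saddle point has a single imaginary frequency of 246i cm-1. What is the height of that saddle point? The calculation arrives at a barrier that comes to 9.6 kcal/mol above the complex of the two partners, in free energy (low modes after Grimme, 1 M) at ωB97M-V/def2-TZVP//B3LYP-D3(BJ)/def2-SVP in the gas phase. The blind forecast of 13.0 kcal/mol for the barrier in free energy (low modes after Grimme, 1 M) above the complex of the two partners at ωB97M-V/def2-TZVP//B3LYP-D3(BJ)/def2-SVP in the gas phase was 3.4 kcal/mol too high. What does the step release between its two ends? The step comes with a reaction energy that comes to -66.7 kcal/mol between the minima at the two ends of the path, in free energy (low modes after Grimme, 1 M) at ωB97M-V/def2-TZVP//B3LYP-D3(BJ)/def2-SVP in the gas phase.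

Next comes the geometry of the saddle point itself. How long is the contact between C9 and C4 there? The optimised structure has a C9-C4 distance of 2.38 Å at the transition state. The forecast of 2.55 Å for C9-C4 was 0.17 Å too long. And how long is the contact between C7 and C3? In the same structure the calculation finds a C7-C3 distance of 2.62 Å. The forecast of 2.25 Å for C7-C3 was 0.37 Å too short. The guess that C7-C3 would be shorter than C9-C4 does not hold. What do these two bonds measure once they are made? The path ends with a C9-C4 distance of 1.53 Å at the product end of the path and a C7-C3 distance of 1.55 Å.

Which pair of frontier orbitals stands closer in energy? One pairing rests on the HOMO of partner A at -5.3 eV at B3LYP-D3(BJ)/def2-SVP and the LUMO of partner B at -0.5 eV at B3LYP-D3(BJ)/def2-SVP. The opposite pairing rests on the HOMO of partner B at -7.8 eV at B3LYP-D3(BJ)/def2-SVP and the LUMO of partner A at -0.1 eV at B3LYP-D3(BJ)/def2-SVP. The gap from the HOMO of partner B to the LUMO of partner A at B3LYP-D3(BJ)/def2-SVP, 7.7 eV, is larger than the gap from the HOMO of partner A to the LUMO of partner B at B3LYP-D3(BJ)/def2-SVP, 4.7 eV. How much charge has moved by the saddle point? Bond orders are Wiberg bond orders in the IAO basis and charges are IAO charges, at B3LYP-D3(BJ)/def2-SVP. Partner A has given up 0.16 e of charge at the transition state, and partner B has taken up 0.16 e of charge at the transition state.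

What does it cost to bend each partner into its saddle-point geometry? The electronic distortion energy of partner B at B3LYP-D3(BJ)/def2-SVP in the gas phase, 5.9 kcal/mol, is smaller than that of partner A, 8.0 kcal/mol. Set against that cost is an electronic interaction energy of -14.4 kcal/mol between the two distorted partners at the transition state at B3LYP-D3(BJ)/def2-SVP in the gas phase.

Which motion carries the system across the saddle point? Of the stretching of the two forming bonds in the imaginary mode, C9-C4 makes up 40%, and of the stretching of the two forming bonds in the imaginary mode, C7-C3 makes up 60%. How much bond exists at that point? The two forming bonds carry a C9-C4 bond order of 0.24 at the transition state and a C7-C3 bond order of 0.18. Two bonds already present in the partners stand at a C4-C3 bond order of 1.64 and a C7-N6 bond order of 1.48. How far have the forming bonds come, then? C9-C4 has covered 24% of the way to its product bond order, and C7-C3 has covered 19% of the way to its product bond order. Taken as a pair, the forming bonds show a synchronicity of 0.88 at the transition state. On average the two forming bonds stand at 21% of their change in bond order at the transition state. The blind forecast that the transition state would be early holds: the saddle point is early.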